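`COc1ccc(-[n:3]2[n:7][cH:4][n:5][n:6]2)cc1>>COc1ccc([N-:3][N+:7]#[CH:4])cc1.[N:5]#[N:6]`

`c1cncc(-[n:3]2[n:7][cH:4][n:5][n:6]2)c1>>c1cncc([N-:3][N+:7]#[CH:4])c1.[N:5]#[N:6]`

The two reactions shown share their class: either one, taken from left to right as drawn, is a loss of dinitrogen from a 2-substituted tetrazole to a nitrile imine.

The 4-methoxyphenyl member and the 3-pyridyl member start from the same five-membered ring of four nitrogens and one carbon. Its atoms run N3, N7, C4, N5, N6 around the ring, and the same bonds change in both reactions. The left-hand side of each reaction holds one uncharged molecule, this ring with its substituent on N3. The right-hand side holds two molecules: an open chain of N3, N7 and C4, and dinitrogen, made up of N5 and N6. C4-N5 breaks and N3-N6 breaks. The right-hand side has a triple bond between C4 and N7 and a triple bond between N5 and N6, and neither is drawn on the left-hand side. The chain bears formal charges, negative on N3 and positive on N7. The one group changed is the substituent on N3: 4-methoxyphenyl in one member, 3-pyridyl in the other. On both sides of each reaction it sits directly on N3, an atom whose bond to N6 breaks. The methoxy group stands on the benzene carbon opposite the point of attachment, and the pyridine nitrogen is separated from the carbon of attachment by one ring carbon.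

Either member's reaction energy is a difference between the separate, relaxed molecules of the two sides: right-hand side less left-hand side; what is compared throughout is the electronic reaction energy at B3LYP-D3(BJ)/def2-SVP; reaction energies are ranked with their signs, the more negative being the lower, and not ranked at 1.0 kcal/mol or less apart; the four numbers rest on the structures optimised in the gas phase.

The 4-methoxyphenyl member's reaction energy in the gas phase amounts to 22.2 kcal/mol, the 3-pyridyl member's to 20.4 kcal/mol, so that the 3-pyridyl member lies 1.8 kcal/mol lower.

For the reaction energy in a conductor-like polarizable continuum model of acetonitrile the calculation returns 23.2 kcal/mol for the 4-methoxyphenyl member and 20.7 kcal/mol for the 3-pyridyl member, so that the 3-pyridyl member lies 2.5 kcal/mol lower.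

The 3-pyridyl member's reaction energy less the 4-methoxyphenyl member's equals the energy of an exchange on paper, in which the 3-pyridyl member's reaction runs forwards and the 4-methoxyphenyl member's backwards.

On going from the gas phase to the conductor-like model of acetonitrile the reaction energy of the 4-methoxyphenyl member shifts by +1.0 kcal/mol, the one of the 3-pyridyl member by +0.3 kcal/mol; with its sign, the difference is -1.8 kcal/mol before and -2.5 kcal/mol after the change, 0.7 kcal/mol apart.

For this class the count runs over 46 pairs, which draw on 46 reactions: one reaction energy shifts by 2.2 kcal/mol and a pair's difference by 0.6 kcal/mol (median sizes); in eight pairs out of ten the difference changes by 1.6 kcal/mol at most; for the 29 pairs that can be ranked in the gas phase, the ranking in the conductor-like model of acetonitrile is the same in 23, reversed in none and too close to call in 6; this pair was itself counted.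

For a pair of the class that was not counted, carry the difference in the gas phase over unchanged; eight times out of ten the difference in the conductor-like model of acetonitrile lies within 1.6 kcal/mol of that; of the 29 ranked pairs the ranking survives in 23; single reaction energies are shifted at least twice as much, 2.2 kcal/mol against 0.6 kcal/mol in the median; the counts compare one setting with the other and give no verdict on the continuum model.

The rule, applied to this pair, misses by 0.7 kcal/mol, within the 1.6 kcal/mol allowed; the 3-pyridyl member stays the lower member, in the gas phase and in the conductor-like model of acetonitrile.

How often such an estimate holds was counted on some computed cases of the class; for further cases it may hold less often.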